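`C[S@:4]([CH2:8][C:3](C=O)=[CH2:7])=[O:6]>>C[S:4][O:6][CH2:7][C:3](C=O)=[CH2:8]`

`CC(=O)OC[C:3](=[CH2:7])[CH2:8][S@@:4](C)=[O:6]>>CC(=O)OC[C:3]([CH2:7][O:6][S:4]C)=[CH2:8]`

One class holds both reactions shown: taken from left to right as drawn, either one is a [2,3]-sigmatropic rearrangement of an allylic sulfoxide or selenoxide (the Mislow-Evans type).

One group separates the two: the formyl member carries a formyl group on C3, and the acetoxymethyl member carries an acetoxymethyl group there. The left-hand side of each is an allylic sulfoxide: S4 bears a methyl group and a doubly bonded O6, and is joined through C8 to C3, which is double-bonded to the end carbon C7. The right-hand side of each is an isomer in which S4 is attached to the chain through O6, with O6 on C7 and the terminal double bond now at C8. The right-hand side has the new bond C7-O6, and C8-S4 is gone. C3-C8 rises to a double bond, while C7-C3 and S4-O6 each drop to a single bond. On both sides of both members, the changed group stands directly on C3, an atom whose bonds change, and next to C7 and C8. In the formyl member, the carbon bonded to C3 is the carbonyl carbon. In the acetoxymethyl member, it is a methylene carbon, and the ester oxygen and the acetyl part lie further off.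

The four reaction energies are electronic energies, computed for the gas phase; a difference of 1.0 kcal/mol or less is too close to call; above that, the lower reaction energy is the more negative or less positive one; a reaction energy is, for both members, the difference between the reactant and the product, each at its lowest located minimum, left-hand side subtracted from right-hand side; the same structures, those optimised at B3LYP-D3(BJ)/def2-SVP, are used at both levels. The formyl member's reaction energy at M06-2X/def2-TZVP amounts to 1.6 kcal/mol, the acetoxymethyl member's to -0.3 kcal/mol: a difference of 1.9 kcal/mol, and the acetoxymethyl member lies lower. The reaction energies at ωB97M-V/def2-TZVP are 3.5 kcal/mol (the formyl member) and 1.6 kcal/mol (the acetoxymethyl member): a difference of 1.9 kcal/mol, and the acetoxymethyl member lies lower. The difference, the acetoxymethyl member's reaction energy less the formyl member's, is what a formal exchange would cost or give: the acetoxymethyl member's reaction forwards together with the formyl member's backwards. The step from M06-2X/def2-TZVP to ωB97M-V/def2-TZVP changes the reaction energy of the formyl member by +1.9 kcal/mol and that of the acetoxymethyl member by +1.9 kcal/mol: the difference stays at -1.9 kcal/mol, the same to the tenth. For 155 counted pairs from 130 reactions of the class, a pair's difference changes by a median of 0.3 kcal/mol, against 1.7 kcal/mol for a reaction energy alone, both as sizes; in eight pairs out of ten the change is 0.5 kcal/mol or less; 96 pairs can be ranked at M06-2X/def2-TZVP, and at ωB97M-V/def2-TZVP the ranking is unchanged in 83, reversed in none and lost, as too close, in 13; this pair was itself counted for the class. In the case of one more pair from this class, the difference at ωB97M-V/def2-TZVP can be put equal to the one at M06-2X/def2-TZVP, a rule that is off by 0.5 kcal/mol or less eight times out of ten; in 83 of the 96 ranked pairs the lower member stays the same; one reaction energy alone shifts by 1.7 kcal/mol in the median, at least double the 0.3 kcal/mol of a difference; the counts compare one setting with the other and give no verdict on either level. The rule holds exactly here: the difference is the same to the tenth at both settings; the ranking is the same both times: the acetoxymethyl member lies lower at M06-2X/def2-TZVP and at ωB97M-V/def2-TZVP.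

How often such an estimate holds was counted on some computed cases of the class; for further cases it may hold less often.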